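The reactant is `C[O:6][CH:9](C)[C:8](C)(N)[CH2:4]N` and the product is `C[O:6][C:8](C)(N)[CH:9](C)[CH2:4]N`. In the reactant the methoxy oxygen O6 sits on C9, a carbon that also bears a methyl group and a hydrogen. Its neighbour C8 bears a methyl group, an amino group and the aminomethyl carbon C4.

What has moved in the product? O6 now sits on C8, and C4 now sits on C9. The two substituents have changed places across the bond that joins C8 and C9, which is drawn single on both sides.

Which bonds must change for that? C9-C4 forms and C8-O6 forms, while C8-C4 breaks and C9-O6 breaks. The whole event reads `C[O:6][CH:9](C)[C:8](C)(N)[CH2:4]N>>C[O:6][C:8](C)(N)[CH:9](C)[CH2:4]N`. The reacting atoms O6, C9, C8 and C4 form a ring of four atoms at the transition state.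

How far have the four bonds come at that point? Here by bond order is meant the Wiberg bond order in the IAO basis, at B3LYP-D3(BJ)/def2-SVP. Of the two breaking bonds, C9-O6 and C8-C4 are about equally far along at the transition state. Of the two forming bonds, C9-C4 is further along than C8-O6 at the transition state. Between a breaking and a forming bond on the migrating carbon, at the transition state, C9-C4 is less advanced than C8-C4. As for the place on the path, the saddle point is central.

How high is the climb? A word on convention comes in at this point: energies are given in electronic energy at ωB97M-V/def2-TZVP//B3LYP-D3(BJ)/def2-SVP in the gas phase, unless something else is named, and a barrier is counted from the minimum at the reactant end of the path. For this exchange the calculation finds a barrier of 84.8 kcal/mol in electronic energy above the minimum at the reactant end of the path at ωB97M-V/def2-TZVP//B3LYP-D3(BJ)/def2-SVP in the gas phase. The two ends of the path are separated by a reaction energy of -4.8 kcal/mol in electronic energy between the minima at the two ends of the path at ωB97M-V/def2-TZVP//B3LYP-D3(BJ)/def2-SVP in the gas phase.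

What can be said of the barrier from related reactions alone, with this one set aside? That needs a class and a count.

The class is defined by the bonds that form and break (C9-C4 and C8-O6 form, and C8-C4 and C9-O6 break), by one reactant molecule and by the RGD1 data set, computed anew at B3LYP-D3(BJ)/def2-SVP; nothing else is shared by rule. The numbers of the class are counted over the 57 reactions of this class from the RGD1 data set that we have computed anew, each with a path of our own that joins its two ends.

Where do those barriers lie? Their distribution has a median barrier of the class of 86.7 kcal/mol in electronic energy above the minimum at the reactant end of the path. Toward its bottom end stands a 10th-percentile barrier of the class of 81.9 kcal/mol.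

What does the card say for the present reaction? In the comparison, the class card's estimate of 86.7 kcal/mol for the barrier in electronic energy above the minimum at the reactant end of the path at ωB97M-V/def2-TZVP//B3LYP-D3(BJ)/def2-SVP in the gas phase, made without this reaction, came out 1.9 kcal/mol too high. How good is such an estimate over the counted reactions? The test yields a mean absolute error of 4.1 kcal/mol for the card's own estimate of the barrier in electronic energy (the median of the other members), each member left out in turn. By the same test, for 32% of the members the left-out estimate lies within two kcal/mol of the calculated barrier.

The lengths remain. What span does the breaking carbon-carbon bond cover in the class? The span runs from a 10th-percentile C8-C4 length of 2.06 Å at the transition states of the class to a 90th-percentile C8-C4 length of 2.37 Å. For the forming carbon-carbon bond the calculations yield a 10th-percentile C9-C4 length of 2.06 Å.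

What are the card's estimates for the two carbon-carbon bonds here? For the forming one, the class card's estimate of 2.15 Å for C9-C4 at the transition state, made without this reaction, came out 0.04 Å too short. For the breaking one, the class card's estimate of 2.23 Å for C8-C4 at the transition state, made without this reaction, came out 0.07 Å too short.

And for the two bonds to oxygen? On the forming side, the class card's estimate of 2.38 Å for C8-O6 at the transition state, made without this reaction, came out 0.06 Å too short. On the breaking side, the class card's estimate of 2.18 Å for C9-O6 at the transition state, made without this reaction, came out 0.02 Å too long.

Against these stand the distances of this reaction's own optimised saddle point, which are 2.19 Å for C9-C4 and 2.44 Å for C8-O6 and 2.30 Å for C8-C4 and 2.16 Å for C9-O6 at the transition state.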